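`CC[C:2](C)=[C:5]=O.C1C[CH:7]=[CH:3]1`

On seeing the two molecules, the forecaster thought of a cycloaddition in which the two new bonds would not close evenly. The forecaster reasoned that C5 should engage C3 while C2 would close onto C7 only much later. It reasoned that C5 sits next to the carbonyl oxygen and would be open to attack, whereas C2 was expected to be slowed by its ethyl and methyl groups.

For the barrier, the forecaster pictured two opposing pulls. The alkyl groups on C2 were expected to push the barrier up. The four-membered ring alkene was expected to change its shape at small cost and to bond readily to C5. The forecaster concluded that the barrier should land in a middle range.

For the look of the saddle point, the forecaster argued that one bond would be largely made and the other would be only a long contact. The forecaster judged that the ketene would also bend out of line, so the transition state should be central.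

Which molecule is which? In the drawn structures, partner A is `CC[C:2](C)=[C:5]=O`, which bears C2 and C5, and partner B is `[CH:7]1=[CH:3]CC1`, which bears C3 and C7. The whole step reads `CC[C:2](C)=[C:5]=O.C1C[CH:7]=[CH:3]1>>CC[C@:2]1(C)[C:5](=O)[C@@H:3]2CC[C@H:7]12`: C2-C7 forms and C5-C3 forms, so a new four-membered ring is fused onto the old one.

How long is the contact at the carbonyl carbon? The optimised saddle point, marked by a single imaginary frequency of 238i cm-1, has C5-C3 at 1.79 Å at the transition state. On this length, the forecast of 1.90 Å for C5-C3 came out 0.11 Å too long, which counts as a hit.

What of the other contact? The same structure shows C2-C7 at 2.74 Å. The forecast of 2.55 Å for C2-C7 came out 0.19 Å too short. In the motion across the saddle, of the stretching of the two forming bonds in the imaginary mode, C5-C3 makes up 96%.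

How does the electron density move? For what follows, charges are IAO charges and bond orders are Wiberg bond orders in the IAO basis, at B3LYP-D3(BJ)/def2-SVP. Between the two molecules, partner B has given up 0.24 e of charge at the transition state.

What does bending the molecules cost? Before any energy, the convention: the level is ωB97M-V/def2-TZVP//B3LYP-D3(BJ)/def2-SVP in the gas phase and the energies are given in electronic energy, unless something else is named; a barrier is counted from the separated molecules. In the split of the barrier, the 31.6 kcal/mol of electronic energy to distort partner A, the 8.5 kcal/mol of electronic energy to distort partner B and the electronic interaction energy of -25.2 kcal/mol between them add up to the barrier of 14.9 kcal/mol in electronic energy above the separated molecules at B3LYP-D3(BJ)/def2-SVP in the gas phase.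

How high is the barrier itself? Across the methods, the barrier in electronic energy above the separated molecules in the gas phase, always with the saddle point and the minima on both sides as optimised at B3LYP-D3(BJ)/def2-SVP, comes to 14.9 kcal/mol at B3LYP-D3(BJ)/def2-SVP, 13.9 kcal/mol at B3LYP-D3(BJ)/6-31G(d), 16.1 kcal/mol at M06-2X/6-31G(d), 17.4 kcal/mol at ωB97X-D/def2-SVP and 19.8 kcal/mol at ωB97M-V/def2-TZVP. Against that final value, the blind forecast of 24.0 kcal/mol for the barrier in electronic energy above the separated molecules at ωB97M-V/def2-TZVP//B3LYP-D3(BJ)/def2-SVP in the gas phase came out 4.2 kcal/mol too high. The product side lies at a reaction energy of -34.0 kcal/mol in electronic energy between the separate, relaxed molecules of the two sides at ωB97M-V/def2-TZVP//B3LYP-D3(BJ)/def2-SVP in the gas phase.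

How far have the bonds come at the saddle point? By bond order, C5-C3 has made 58% of its change in bond order at the transition state, and C2-C7 has made 19% of its change in bond order. In the calculation, on average the two forming bonds stand at 39% of their change in bond order. As to where the saddle point lies along the way, the blind forecast that the transition state would be central does not hold: the saddle point is early.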